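`CCC[C:6]#[N+:8][CH-:4][C:9](OC)=[O:3]`

The bond that has to be made is C6-O3, between the nitrile carbon and the carbonyl oxygen in `CCC[C:6]#[N+:8][CH-:4][C:9](OC)=[O:3]>>CCC[c:6]1[n:8][cH:4][c:9](OC)[o:3]1`, and the bonds that have to be rewritten are C6-N8, C4-C9 and C9-O3. As drawn, from left to right, this step is a ring closure of a C-acyl nitrile ylide to an oxazole. On the left stands an open-chain molecule in which the reacting atoms lie in the sequence C6, N8, C4, C9, O3. It carries two formal charges, a plus on N8 and a minus on C4. C9 is the carbonyl carbon of a methyl ester group, and O3 is the doubly bonded oxygen of that group. On the right stands a neutral oxazole, whose five-membered ring consists of those same five atoms. The new bond C6-O3 closes this ring, and it is the one bond that forms. The drawing removes no connection between two atoms: what is lost is bond multiplicity. The triple bond C6-N8 drops to a double bond. C9-O3 drops to a single bond, while C4-C9 rises to a double bond. Both formal charges are gone on the product side, where C4 and N8 are plain ring atoms. At the reacting atoms, C6 carries a propyl group, C9 a methoxy group and C4 one hydrogen. The two reaction energies told here are taken between the reactant and the product, each at its lowest located minimum, as the product side's energy less the reactant side's; in this class one molecule becomes another; the geometries, the harmonic frequencies and the energies all come from one level, B3LYP-D3(BJ)/def2-SVP in the gas phase; 298.15 K, every species an ideal gas at 1 atm; the entropy term means minus the temperature times the entropy of the product side less that of the reactant side, so lost entropy shows as a plus. This step's reaction energy is -19.1 kcal/mol in electronic energy and -17.1 kcal/mol in free energy: a correction of +2.0 kcal/mol. By itself the entropy term is +1.0 kcal/mol: no molecule is gained or lost, so almost none of the free motion becomes vibration, or vibration free motion; beside the entropy term stands +1.0 kcal/mol of zero-point energy and thermal enthalpy. For the 17,607 computed steps of whatever class in which one molecule becomes another, the largest with 26 non-hydrogen atoms, +0.1 kcal/mol is the median correction, and from -1.6 kcal/mol to +3.1 kcal/mol lie four in five; where no class is known, the rule by the count of molecules adds nothing to the electronic reaction energy; keep a margin of 3.0 kcal/mol. In this class by itself 54 steps are counted: a median correction of +4.0 kcal/mol, with four in five from +2.9 kcal/mol to +4.7 kcal/mol; this step lies under that range. To estimate the reaction energy in free energy of a further step of this class, add 4.0 kcal/mol to its electronic reaction energy and allow a margin of 1.1 kcal/mol, that range's farthest reach from its median, which covers at least four in five of the counted steps; a margin here is on the correction alone, not on the reaction energy's own accuracy. On this step the rule by the count of molecules adds nothing: -19.1 kcal/mol against -17.1 kcal/mol computed, 2.0 kcal/mol apart, inside the count's margin of 3.0 kcal/mol. By the class's rule the estimate is -19.1 kcal/mol plus 4.0 kcal/mol, or -15.1 kcal/mol: a gap of 2.0 kcal/mol to the computed -17.1 kcal/mol, outside that rule's margin of 1.1 kcal/mol; on this step neither rule is the closer. On the same geometries the more reliable ωB97M-V/def2-TZVP gives this step an electronic reaction energy of -27.3 kcal/mol.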